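Start with the groups on the reacting atoms, and keep the reaction as drawn in front of you: `Clc1ccccc1/[CH:1]=[S+:7]/[O-:5].FC(F)(F)[C:9]#[CH:6]>>FC(F)(F)[C:9]1=[CH:6][O:5][S:7][C@@H:1]1c1ccccc1Cl`. The step drawn here, read from left to right, is a 1,3-dipolar cycloaddition of a sulfine (a thiocarbonyl oxide) to an alkyne.

What does the sulfine carry? In `Clc1ccccc1/[CH:1]=[S+:7]/[O-:5]` you find C1 bearing one hydrogen and a phenyl ring, and that ring has a chlorine on the position next to its point of attachment. C1 is joined to S7 by a double bond, and S7 bears O5. Formal charges are drawn on these last two atoms: plus on S7, minus on O5. You can read the chain C1, S7, O5 as a carbon at one end, sulfur in the middle and oxygen at the other end.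

And the alkyne? In `FC(F)(F)[C:9]#[CH:6]` a triple bond joins C9 and C6. C9 bears the trifluoromethyl group. C6 is the terminal carbon and bears one hydrogen.

Which atom pairs with which? Follow the labels across the arrow. C1 is bonded to C9, the carbon with the trifluoromethyl group, and O5 is bonded to C6, the carbon with the hydrogen. Two bonds form, then: C1-C9 and O5-C6. What happens to the bonds already there? C1-S7 drops to a single bond. C9-C6, a triple bond in the alkyne, is a double bond in the product. O5-S7 is drawn as a single bond on both sides of the arrow.

What is new in `FC(F)(F)[C:9]1=[CH:6][O:5][S:7][C@@H:1]1c1ccccc1Cl`? It has a ring of five atoms, closed by the two new bonds, and the formal charges on S7 and O5 are gone. The trifluoromethyl group on C9 and the chlorinated phenyl ring on C1 now stand on neighbouring ring atoms. C1 is a stereocentre as drawn, with its hydrogen, its phenyl ring, S7 and C9 around it.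

In this class two molecules meet at the saddle point; level, geometries and harmonic frequencies: B3LYP-D3(BJ)/def2-SVP; ideal gases, 298.15 K, 1 atm each; barriers count from the separated molecules. A Gibbs free energy of activation adds to the electronic barrier the changes in zero-point energy, thermal enthalpy and, times minus the temperature, entropy. This reaction's barrier: 5.9 kcal/mol in electronic energy, 19.1 kcal/mol in free energy; the correction is +13.2 kcal/mol. Two molecules become one unit at the saddle point, so free motion turns into vibration: the entropy term alone comes to +12.6 kcal/mol. Four in five of 615 counted reactions of the class show a correction from +12.6 kcal/mol to +15.3 kcal/mol, median +13.8 kcal/mol; here it lies inside that range. Adding 13.8 kcal/mol to the electronic barrier of each of these reactions gave the one in free energy to within 1.5 kcal/mol in at least four cases in five: the margin to keep. This reaction's own sum, 19.7 kcal/mol, misses the computed 19.1 kcal/mol by 0.6 kcal/mol: inside the margin. A basis as small as def2-SVP describes oxidised sulfur poorly. With the geometries unchanged, a better level, ωB97M-V/def2-TZVP, gives this step an electronic barrier of 16.2 kcal/mol.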